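The question: which bonds change in `O=[c:3]1[o:2][n:7][c:8](-[c:1]2ccccc2C2OCCO2)[o:4]1>>O=[C:3]=[O:2].c1cc[c:1]([N:7]=[C:8]=[O:4])c(C2OCCO2)c1`, and how far does the barrier of this step move between two kinds of calculation on one set of geometries?

The step drawn here, read from left to right, is a loss of carbon dioxide from a dioxazolone to an isocyanate (the Lossen type).

One bond has to be made, C1-N7, and three have to be broken: C1-C8, N7-O2 and C3-O4. C8-O4 rises to a double bond, and O2-C3 rises to a double bond.

The reactant `O=[c:3]1[o:2][n:7][c:8](-[c:1]2ccccc2C2OCCO2)[o:4]1` is one neutral molecule with three rings. Its five-membered heterocycle runs from C3 through O2, N7, C8 and O4 and back to C3. C3 carries an exocyclic carbonyl oxygen, which has no label and stays on C3 throughout. O2 links C3 to N7, and O4 links C3 to C8. N7 has no substituent beyond its two ring neighbours. C8 bears a benzene ring through C1. The benzene carbon next to C1 carries a five-membered dioxolane ring, attached through the carbon that stands between its two oxygens. The other four benzene positions carry hydrogen. Neither C3 nor C8 carries hydrogen, and no hydrogen changes place in this step.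

The three broken bonds open the heterocycle and divide the molecule into two. One fragment is `O=[C:3]=[O:2]`, in which C3 now bears two double bonds to oxygen. The other is `[O:4]=[C:8]=[N:7][c:1]1ccccc1C1OCCO1`. In it, N7 is bonded to the benzene ring at C1, and C8 bears two double bonds, one to N7 and one to O4. The dioxolane ring stands unchanged on the carbon next to C1.

Geometries from B3LYP-D3(BJ)/def2-SVP; on them electronic energies in the gas phase, barriers from the reactant at its lowest located minimum.

-0.7 kcal/mol: by so much this step's barrier moves from B3LYP/def2-SVP, 40.0 kcal/mol, to B3LYP-D3(BJ)/def2-SVP, 39.3 kcal/mol.

That move has a median of -0.3 kcal/mol in its class (213 steps computed alike) and runs from -0.6 kcal/mol to -0.2 kcal/mol in eight of ten: this step lies under the lower end of that span.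

Between B3LYP/def2-SVP and B3LYP-D3(BJ)/def2-SVP the class's median move is small, -0.3 kcal/mol: on a next step of this class computed alike it is the allowance that counts: 0.3 kcal/mol around the barrier at B3LYP/def2-SVP with the median added, as in eight of ten or more of these steps.

This step's own sum, 39.7 kcal/mol, misses its barrier at B3LYP-D3(BJ)/def2-SVP by 0.4 kcal/mol: more than the allowance; with nothing added the two barriers lie 0.7 kcal/mol apart; this step is itself among the 213 steps counted.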